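Start with what the drawing shows: `COC(=O)[N:6]=[N+:9]=[N-:7].COC(=O)OC[C:1]#[CH:4]>>COC(=O)OC[c:1]1[n:6](C(=O)OC)[n:9][n:7][cH:4]1`. N6 of the azide carries the ester group, and N7 stands at the far end of the azide. C1 of the alkyne carries a methylene group that leads on to a carbonate, while the terminal C4 bears a hydrogen. The step drawn here, read from left to right, is a 1,3-dipolar cycloaddition of an azide to an alkyne. Two new bonds form, N6-C1 and N7-C4. The product holds a five-membered ring, with the ester group and the methylene group on adjacent ring atoms.

What can be said of the energy before any calculation? The forecaster reasoned that spending two pi bonds for two sigma bonds should make the step strongly downhill. It expected the new triazole ring to add further stabilization. How high should the climb be? The forecaster reasoned that the ester group on N6 would draw electron density from the azide and make it a better electrophilic partner for a nearly unactivated alkyne. That should bring the barrier somewhat below that of a plain alkyl azide with a simple alkyne. It expected the neighbouring ester and methylene groups in the forming ring to take back part of that gain.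

A barrier means nothing until its terms are fixed. The setting, unless another is named: electronic energy, ωB97M-V/def2-TZVP//B3LYP-D3(BJ)/def2-SVP, the gas phase, with a barrier measured from the separated molecules. The climb to the saddle point comes out as a barrier of 19.7 kcal/mol at ωB97M-V/def2-TZVP//B3LYP-D3(BJ)/def2-SVP in the gas phase, in electronic energy, above the separated molecules. The blind forecast of 23.5 kcal/mol for the barrier in electronic energy above the separated molecules at ωB97M-V/def2-TZVP//B3LYP-D3(BJ)/def2-SVP in the gas phase proved 3.8 kcal/mol too high.

Is that bare figure the whole story? Vibrations come next, and zero-point energy brings a barrier of 20.7 kcal/mol at ωB97M-V/def2-TZVP//B3LYP-D3(BJ)/def2-SVP in the gas phase, in electronic energy with zero-point energy, above the separated molecules. The enthalpy of activation is the difference in heat content between the saddle point and the starting molecules, with thermal motion included. For that quantity the calculation has a barrier of 20.1 kcal/mol at ωB97M-V/def2-TZVP//B3LYP-D3(BJ)/def2-SVP in the gas phase, in enthalpy, above the separated molecules. Free energy enters with a barrier of 34.3 kcal/mol at ωB97M-V/def2-TZVP//B3LYP-D3(BJ)/def2-SVP in the gas phase, in free energy (harmonic, 1 atm), above the separated molecules. Does the treatment of the low modes matter? It yields a barrier of 34.9 kcal/mol at ωB97M-V/def2-TZVP//B3LYP-D3(BJ)/def2-SVP in the gas phase, in free energy (low modes after Grimme, 1 atm), above the separated molecules. And the standard state? The harmonic count then stands at a barrier of 32.4 kcal/mol at ωB97M-V/def2-TZVP//B3LYP-D3(BJ)/def2-SVP in the gas phase, in free energy (harmonic, 1 M), above the separated molecules. The low-mode count stands at a barrier of 33.0 kcal/mol at ωB97M-V/def2-TZVP//B3LYP-D3(BJ)/def2-SVP in the gas phase, in free energy (low modes after Grimme, 1 M), above the separated molecules.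

A sceptic also asks where the count begins. The two partners form a complex at the reactant end of the path, and that minimum is a starting point of its own. Counted from it, the climb is a barrier of 25.9 kcal/mol at ωB97M-V/def2-TZVP//B3LYP-D3(BJ)/def2-SVP in the gas phase, in electronic energy, above the complex of the two partners. In free energy, that zero gives a barrier of 28.3 kcal/mol at ωB97M-V/def2-TZVP//B3LYP-D3(BJ)/def2-SVP in the gas phase, in free energy (harmonic, 1 atm), above the complex of the two partners. With the low modes treated after Grimme, it gives a barrier of 27.5 kcal/mol at ωB97M-V/def2-TZVP//B3LYP-D3(BJ)/def2-SVP in the gas phase, in free energy (low modes after Grimme, 1 atm), above the complex of the two partners.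

Where does the step lead? On the overall energy change, the blind forecast of -58.0 kcal/mol for the reaction energy in electronic energy between the separate, relaxed molecules of the two sides at ωB97M-V/def2-TZVP//B3LYP-D3(BJ)/def2-SVP in the gas phase proved 10.2 kcal/mol too high. The step delivers a reaction energy of -68.2 kcal/mol at ωB97M-V/def2-TZVP//B3LYP-D3(BJ)/def2-SVP in the gas phase, in electronic energy, between the separate, relaxed molecules of the two sides. The path ends with a reaction energy of -62.0 kcal/mol at ωB97M-V/def2-TZVP//B3LYP-D3(BJ)/def2-SVP in the gas phase, in electronic energy, between the minima at the two ends of the path. The calculation adds a reaction energy of -60.8 kcal/mol at B3LYP-D3(BJ)/def2-SVP in the gas phase, in electronic energy, between the minima at the two ends of the path.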